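`FC(F)[C:7]#[N+:4][S-:8].CC(=O)O[CH:5]=[C:9](C)C`

A difluoromethyl group sits on C7, an acetoxy group on C5 and two methyl groups on C9 in `FC(F)[C:7]#[N+:4][S-:8].CC(=O)O[CH:5]=[C:9](C)C>>CC(=O)O[C@H:5]1[C:7](C(F)F)=[N:4][S:8][C:9]1(C)C`. As drawn, from left to right, this step is a 1,3-dipolar cycloaddition of a nitrile sulfide to an alkene. The nitrile sulfide `FC(F)[C:7]#[N+:4][S-:8]` offers a chain of three reacting atoms: C7 is triply bonded to N4, and N4 is singly bonded to S8. As drawn, N4 bears a formal positive charge and S8 a formal negative charge. The carbon of the difluoromethyl group on C7 holds two fluorine atoms and one hydrogen. The alkene `CC(=O)O[CH:5]=[C:9](C)C` has its double bond between C5 and C9. C5 bears one hydrogen and the oxygen of the acetoxy group, whose carbonyl carbon carries a methyl group. C9 bears no hydrogen. Two bonds form in this step. C7-C5 forms, linking the carbon with the difluoromethyl group to the carbon with the acetoxy group. S8-C9 forms, linking the terminal sulfur to the carbon with the two methyl groups. C7-N4 drops to a double bond, and C5-C9 drops to a single bond. Every atom of both reactants stays in place in the adduct, and no fragment leaves. The product `CC(=O)O[C@H:5]1[C:7](C(F)F)=[N:4][S:8][C:9]1(C)C` holds a new five-membered ring of C5, C7, N4, S8 and C9, in which N4 and S8 carry no formal charge. C5 is now a stereocentre, drawn with one configuration. Counted from the separated molecules; in this class two molecules meet at the saddle point; all at B3LYP-D3(BJ)/def2-SVP in the gas phase, the geometries and harmonic frequencies too. Zero-point energy is what a molecule's vibrations keep at absolute zero; a barrier takes in its change from starting point to saddle point. A correction of +1.0 kcal/mol leads from 2.9 kcal/mol in electronic energy to 3.9 kcal/mol with zero-point energy. 491 reactions of the class are counted: their median correction is +1.0 kcal/mol, and four of five run from +0.7 kcal/mol to +1.3 kcal/mol. Adding 1.0 kcal/mol to the electronic barrier of each of these reactions gave the one with zero-point energy to within 0.3 kcal/mol in at least four cases in five: the margin to keep. Here: 2.9 kcal/mol plus 1.0 kcal/mol makes 3.9 kcal/mol, against 3.9 kcal/mol computed: 0.0 kcal/mol apart, inside the margin.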